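How high is the barrier of this step, and what does its transition state look like: `CCC[C@@H:7]([CH:8]=[CH2:1])[O:9][C:2](C(Cl)(Cl)Cl)=[NH:3]>>CCC/[CH:7]=[CH:8]/[CH2:1][NH:3][C:2](C(Cl)(Cl)Cl)=[O:9]`?

The forecaster thought at once that both bond changes would fall in one step, with only some polarisation of the imidate and no further charge building up. Before we follow that reasoning, let us name the step and read the drawing with care.

The step drawn here, read from left to right, is a [3,3]-sigmatropic rearrangement of an allylic imidate to an amide (the Overman type).

On the left, C7 carries a hydrogen, the propyl chain, O9 and the alkene carbon C8, and C8 is double-bonded to the end carbon C1. O9 is joined to C2, which bears the trichloromethyl group and is double-bonded to N3. On the right, N3 sits on C1, and C2 carries O9 as a carbonyl oxygen. So N3-C1 forms and O9-C7 breaks. C2-O9 rises to a double bond and C7-C8 rises to a double bond, while N3-C2 drops to a single bond and C8-C1 drops to a single bond. Count round from N3 through C2, O9, C7, C8 and C1, and back to N3 through the new bond, and you see that the reacting atoms form a ring of six. C7 is a stereocentre on the left and an alkene carbon on the right.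

Now back to the forecaster. The forecaster argued that the barrier would come from the cost of stretching O9-C7 while building N3-C1. It reasoned that the trichloromethyl group would draw electron density from C2 and leave N3 less basic. It also reasoned that this group would weaken the carbon-oxygen bond and, mistakenly, that it would stabilise partial positive character on the allylic fragment; what the group stabilises is partial negative character on the imidate fragment. The propyl chain on C7 should help to loosen the same bond.

For the transition state, the forecaster expected O9-C7 to be stretched beyond a normal single bond, and N3-C1 should still be long. The change from imidate to amide should release energy, which would pull the transition state toward the reactant. The forecaster reasoned that bond cleavage would run ahead of bond formation, so it concluded that the transition state would be central.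

Keep those ideas in mind while we go through the calculation, one question at a time. Unless something else is named, barriers are counted from the reactant at its lowest located minimum and given in electronic energy, in the gas phase, at ωB97M-V/def2-TZVP//B3LYP-D3(BJ)/def2-SVP. Over the whole step, the calculation has a -16.7 kcal/mol reaction energy between the reactant and the product, each at its lowest located minimum, in electronic energy at ωB97M-V/def2-TZVP//B3LYP-D3(BJ)/def2-SVP in the gas phase. Next comes the height of the pass itself. Level after level on the same structures (the saddle point and the minima on both sides, from B3LYP-D3(BJ)/def2-SVP), the barrier in electronic energy above the reactant at its lowest located minimum in the gas phase reads 27.9 kcal/mol at B3LYP-D3(BJ)/def2-SVP, 29.1 kcal/mol at B3LYP/6-31G(d), 26.7 kcal/mol at B3LYP-D3(BJ)/def2-TZVP, 33.7 kcal/mol at ωB97X-D/def2-TZVP and 33.8 kcal/mol at ωB97M-V/def2-TZVP. The blind forecast of 28.0 kcal/mol for the barrier in electronic energy above the reactant at its lowest located minimum at ωB97M-V/def2-TZVP//B3LYP-D3(BJ)/def2-SVP in the gas phase was 5.8 kcal/mol too low.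

Let us look at the geometry of that pass. The transition state carries a single imaginary frequency of 353i cm-1. N3-C1 makes up 58% of the stretching of the two forming and breaking bonds in the imaginary mode, and O9-C7 makes up 42% of the stretching of the two forming and breaking bonds in the imaginary mode. The six atoms of the ring lie roughly as in the chair form of cyclohexane.

Take the forming bond now. The optimised structure has N3-C1 measuring 2.26 Å at the transition state. The forecast of 2.25 Å for N3-C1 was 0.01 Å too short, which counts as a hit.

The breaking bond starts from O9-C7 measuring 1.46 Å at the reactant end of the path and reaches O9-C7 measuring 1.99 Å at the transition state. The forecast of 1.95 Å for O9-C7 was 0.04 Å too short, which counts as a hit.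

That leaves the question of where the transition state lies on the path. The charges are IAO charges and the bond orders are of Wiberg's kind, in the IAO basis, at B3LYP-D3(BJ)/def2-SVP. The two bonds that form and break appear as N3-C1 with a bond order of 0.27 at the transition state and O9-C7 with a bond order of 0.36. The bonds drawn double on the right appear as C2-O9 with a bond order of 1.38 and C7-C8 with a bond order of 1.35. Those drawn double on the left appear as N3-C2 with a bond order of 1.58 and C8-C1 with a bond order of 1.56. In terms of progress, N3-C1 has made 27% of its change in bond order, and O9-C7 has made 59% of its change in bond order. The two forming and breaking bonds have made 43% of their change in bond order on average, and the step has a synchronicity of 0.62 at the transition state. The blind forecast that the transition state would be central holds: the saddle point is central.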